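The forecaster's opening look at `CC[S:9][O:6][CH2:3][C:8]#[CH:2]>>CC[S@@:9]([CH:2]=[C:8]=[CH2:3])=[O:6]` falls on the two ends of a three-carbon unit: C3, the methylene carbon that carries O6, and C2, the terminal alkyne carbon that has to take up S9. As drawn, from left to right, this step is a [2,3]-sigmatropic rearrangement of a propargylic sulfenate to an allenyl sulfoxide. In the drawn reactant, S9 carries the ethyl group and is singly bonded to O6, O6 is singly bonded to C3, and C3 is joined to the alkyne carbon C8. In the drawn product, S9 carries the ethyl group, O6 and C2, O6 is doubly bonded to S9, and C8 stands between two double bonds, to C2 and to C3. C3-O6 breaks and C2-S9 forms.

The forecaster pictured one shift in which O6 would let go of C3 as S9 closed onto C2. It reasoned that the alkyne would relay electrons from C3 to C2 and collapse into the allene of the product. In the forecaster's view, the sulfur-oxygen double bond of the sulfoxide would be much stronger than the single bond of the sulfenate. That difference should make the step strongly downhill. The forecaster reasoned that a clearly downhill step passing through a compact, well organized cycle should have a transition state closer to the reactant than to the product. The carbon-oxygen bond at C3 should have stretched only moderately, since the forecaster assumed that the incipient contact of sulfur with the alkyne would loosen it, and it expected no full heterolysis. The new carbon-sulfur bond at C2 should still be long, with sulfur hovering above the alkyne end. The forecaster argued that large, soft sulfur would start to bond at long range, and it concluded that this would keep the barrier low. The forecaster concluded with one figure for the barrier and one for each of the two lengths, and it judged the transition state to be early.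

What follows is electronic energy at PBE0-D3(BJ)/def2-TZVP on geometries from B3LYP-D3(BJ)/def2-SVP in the gas phase wherever nothing else is named, with each barrier counted from the reactant at its lowest located minimum. The saddle point of this step has a single imaginary frequency of 346i cm-1, and the path has a single stage. The step has to pass a barrier of 17.4 kcal/mol in electronic energy above the reactant at its lowest located minimum at PBE0-D3(BJ)/def2-TZVP//B3LYP-D3(BJ)/def2-SVP in the gas phase. The blind forecast of 16.0 kcal/mol for the barrier in electronic energy above the reactant at its lowest located minimum at PBE0-D3(BJ)/def2-TZVP//B3LYP-D3(BJ)/def2-SVP in the gas phase lies 1.4 kcal/mol under the calculated value and counts as a hit. The balance of the step is a reaction energy in electronic energy between the separate, relaxed molecules of the two sides at PBE0-D3(BJ)/def2-TZVP//B3LYP-D3(BJ)/def2-SVP in the gas phase that comes to -9.3 kcal/mol.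

Bond by bond, the carbon-oxygen link to be broken starts out as C3-O6 measuring 1.43 Å at the reactant end of the path and reaches the saddle point as C3-O6 measuring 1.86 Å at the transition state. The forecast of 1.95 Å for C3-O6 is 0.09 Å longer than the calculated value and counts as a hit. On the sulfur side, the new bond ends up as C2-S9 measuring 1.83 Å at the product end of the path, and the saddle point carries C2-S9 measuring 2.28 Å at the transition state. The forecast of 2.35 Å for C2-S9 is 0.07 Å longer than the calculated value and counts as a hit. The imaginary mode divides the motion between these two bonds: C2-S9 makes up 23% of the stretching of the two forming and breaking bonds in the imaginary mode, and C3-O6 makes up 77% of the stretching of the two forming and breaking bonds in the imaginary mode.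

By bond order is meant the Wiberg bond order in the IAO basis, by charge the IAO charge, at B3LYP-D3(BJ)/def2-SVP. At the saddle point the calculation finds C2-S9 with a bond order of 0.42 at the transition state and C3-O6 with a bond order of 0.50. Beside them stand C8-C3 with a bond order of 1.40, O6-S9 with a bond order of 1.11 and C2-C8 with a bond order of 2.36. Oxygen O6 carries -0.50 e on O6 at the reactant end of the path and -0.65 e on O6 at the transition state. Sulfur S9 carries 0.32 e on S9 at the reactant end of the path and 0.68 e on S9 at the transition state. How far has the step come at this point? C2-S9 has made 52% of its change in bond order, and C3-O6 has made 48% of its change in bond order. The two forming and breaking bonds have made 50% of their change in bond order on average, with a synchronicity of 0.97 at the transition state. C2-S9 and C3-O6 are about equally far along at the transition state. The blind forecast that the transition state would be early does not hold: this is a central transition state.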